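`FC(F)(F)[C:8]#[N+:2][S-:9].FC(F)(F)[C:7]#[CH:6]`

Of the four atoms at which new bonds arise in this reaction, C8 and C7 each carry a trifluoromethyl group, S9 carries no substituent, and C6 carries a hydrogen. The sulfur-bearing molecule, `FC(F)(F)[C:8]#[N+:2][S-:9]`, is a chain of three reacting atoms. Its trifluoromethyl group stands on C8 at one end, a triple bond joins C8 to N2, and S9 stands at the other end. As drawn, N2 bears a formal positive charge and S9 a formal negative charge, and N2 carries no substituent. The other molecule, `FC(F)(F)[C:7]#[CH:6]`, is trifluoropropyne: C7 and C6 are joined by a triple bond, with the trifluoromethyl group on C7 and the hydrogen on C6.

Two bonds form between these molecules: C8-C7 forms, joining the two carbons that bear the trifluoromethyl groups, and S9-C6 forms, joining the sulfur to the carbon that bears the hydrogen. C8-N2 and C7-C6, each drawn as a triple bond in its reactant, stand as bonds of the new ring in the product, `FC(F)(F)[c:8]1[n:2][s:9][cH:6][c:7]1C(F)(F)F`. Every atom of both reactants is kept, and the drawn product carries no formal charges. The product is an isothiazole, a five-membered ring of three carbons, one nitrogen and one sulfur. Going round it from S9, the atoms run N2, C8, C7, C6 and back to S9. The two trifluoromethyl groups stand on the neighbouring ring atoms C8 and C7, with C8 next to N2. The hydrogen stays on C6, next to S9. The drawn structures fix which atoms end up joined and where each group ends up; they carry no energy and no distance along the path.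

59 reactions that we have computed ourselves make up a card of this reaction's class: each, as drawn, a 1,3-dipolar cycloaddition of a nitrile sulfide to an alkyne, each with a path that joins its two ends; all of them are computed here along the path that bonds the substituted carbon of the alkyne to the carbon end of the dipole, and vary in the group on the nitrile sulfide's carbon and in the group on the triple bond. Energies are electronic energies at ωB97M-V/def2-TZVP//B3LYP-D3(BJ)/def2-SVP in the gas phase; a barrier counts from the separated molecules. The card's median barrier is 6.8 kcal/mol, and eight of ten of its barriers lie between 5.0 kcal/mol and 13.3 kcal/mol. Tried on its own members, each left out in turn, the median of the others misses the calculated barrier by 3.2 kcal/mol on the mean; 37% of these estimates lie within two kcal/mol. The card's estimate for this reaction, made without it, comes to 7.2 kcal/mol. The barrier from the calculation itself is 5.7 kcal/mol. This barrier lies inside the span in which eight of ten of the card's barriers lie. At 1.5 kcal/mol too high, the estimate's miss is smaller than the card's mean error of 3.2 kcal/mol. At the saddle point, C8-C7 measures 2.31 Å to 2.45 Å in eight of ten of the card's reactions, 2.40 Å by the card's estimate and 2.40 Å in the calculation; S9-C6 measures 2.55 Å to 2.75 Å in eight of ten of the card's reactions, 2.65 Å by the card's estimate and 2.75 Å in the calculation. By how far its bonds have changed, this is an early transition state.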